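`CC(C)c1cccc[c:4]1[O:9][C:1](C)=[S:2]>>CC(C)c1cccc[c:4]1[S:2][C:1](C)=[O:9]`

`C[C:1](=[S:2])[O:9][c:4]1ccccc1Oc1ccccc1>>C[C:1]([S:2][c:4]1ccccc1Oc1ccccc1)=[O:9]`

The pair shown is made of two reactions of a single class: each time, from left to right as drawn, a 1,3 shift of an aryl group from oxygen to sulfur in O-aryl thiono compounds.

Same in both reactions: the atoms that react. On the left-hand side of each, ring carbon C4 carries O9, O9 is bonded to C1, and C1 carries a methyl group and a double bond to S2. Each left-hand side is one neutral molecule, and each right-hand side is one neutral molecule too: no second reactant, no by-product. On the right-hand side of each, C4 carries S2, S2 is bonded to C1, and C1 has its methyl group and a double bond to O9.

Bond changes, once for both members: C4-S2 forms, and that is the new bond on the right-hand side. C4-O9 breaks, and it is gone there. As drawn, O9-C1 rises to a double bond and C1-S2 drops to a single bond.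

Now the one group that differs. In the isopropyl member, an isopropyl group sits on the ring carbon next to C4, attached through its central carbon. In the phenoxy member, that ring position carries a phenoxy group: an ether oxygen on the ring, with a second benzene ring on that oxygen. On both sides of each reaction the group sits next to C4, an atom whose bonds change, and on none of the reacting atoms itself. Its neighbour C4 carries O9 on the left-hand side and S2 on the right-hand side.

The four numbers rest on the structures optimised in the gas phase; the four reaction energies are electronic energies, computed at B3LYP-D3(BJ)/def2-SVP; lower means further towards the negative; at 1.0 kcal/mol or less apart, two reaction energies are too close to call; a reaction energy is, for both members, the difference between the reactant and the product, each at its lowest located minimum, left-hand side subtracted from right-hand side.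

In the gas phase, -10.5 kcal/mol is computed as the reaction energy of the isopropyl member, -11.9 kcal/mol as that of the phenoxy member: a difference of 1.4 kcal/mol, and the phenoxy member lies lower.

In a conductor-like polarizable continuum model of toluene the isopropyl member shows a reaction energy of -10.8 kcal/mol, the phenoxy member one of -12.2 kcal/mol; the two differ by 1.4 kcal/mol, with the phenoxy member the lower.

The phenoxy member's reaction energy less the isopropyl member's equals the energy of an exchange on paper, in which the phenoxy member's reaction runs forwards and the isopropyl member's backwards.

The step from the gas phase to the conductor-like model of toluene changes the reaction energy of the isopropyl member by -0.3 kcal/mol and that of the phenoxy member by -0.3 kcal/mol; the difference is -1.4 kcal/mol both times: unchanged to the tenth.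

Within the class (160 counted pairs from 145 reactions), a pair's difference changes by a median of 0.1 kcal/mol, against 0.3 kcal/mol for a reaction energy alone, both as sizes; in eight pairs out of ten the change is 0.3 kcal/mol or less; a lower member can be named in the gas phase in 60 pairs: in the conductor-like model of toluene the same member is lower in 53, the other in none, and the call is too close in 7; this pair was itself counted for the class.

For one more pair from the class, carry the difference in the gas phase over unchanged; eight times out of ten the difference in the conductor-like model of toluene lies within 0.3 kcal/mol of that; the lower member stays the lower in 53 of 60 pairs that can be ranked; one reaction energy alone shifts by 0.3 kcal/mol in the median, at least double the 0.1 kcal/mol of a difference; the 0.3 kcal/mol reflects how the differences scatter, not how accurate the continuum model is.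

The rule holds exactly here: the difference is the same to the tenth at both settings; and the phenoxy member keeps the lower reaction energy from the gas phase to the conductor-like model of toluene.

How often such an estimate holds was counted on some computed cases of the class; for further cases it may hold less often.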